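Let's start with what is on the board: `C[C:5](C)([C:9]#[CH:4])[O:1][S@@:8](=O)C#N>>C[C:5](C)=[C:9]=[CH:4][S@:8](=O)(C#N)=[O:1]`. C5 carries two methyl groups, the oxygen O1 and the alkyne carbon C9, and C9 is triply bonded to the terminal carbon C4. O1 is joined to S8, which also carries a second oxygen and the cyano group. Comparing the two sides, C4-S8 forms and C5-O1 breaks. C9-C5 rises to a double bond, O1-S8 rises to a double bond, and C4-C9, triple on the left, is drawn double on the right. At the transition state, C4, C9, C5, O1 and S8 make up a ring of five atoms.

The step drawn here, read from left to right, is a [2,3] rearrangement of a propargyl sulfinate to an allenyl sulfone.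

How high is the saddle point of this step? From where do we count that height? How far does the number move with the level and with the medium around the molecule? And where does the step end in energy?

We need a convention before any energy: here the level is ωB97M-V/def2-TZVP//B3LYP-D3(BJ)/def2-SVP in the gas phase, energies are told in electronic energy and a barrier is measured from the reactant at its lowest located minimum, save where something else is named. For this rearrangement the calculation gives a barrier of 30.4 kcal/mol at ωB97M-V/def2-TZVP//B3LYP-D3(BJ)/def2-SVP in the gas phase, in electronic energy, above the reactant at its lowest located minimum.

Now the starting point. A single molecule stands on the left, and the minimum at the reactant end of the path is a starting point of its own. Taken from there, the step carries a barrier of 30.4 kcal/mol at ωB97M-V/def2-TZVP//B3LYP-D3(BJ)/def2-SVP in the gas phase, in electronic energy, above the minimum at the reactant end of the path.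

Next we hold the geometries and vary the method. Keeping the structures of the saddle point and of the minima on both sides as B3LYP-D3(BJ)/def2-SVP gave them, the barrier in electronic energy above the reactant at its lowest located minimum in the gas phase is 29.5 kcal/mol at B3LYP-D3(BJ)/def2-SVP, 22.3 kcal/mol at B3LYP-D3(BJ)/def2-TZVP, 30.6 kcal/mol at PBE0-D3(BJ)/def2-SVP, 35.4 kcal/mol at ωB97X-D/def2-SVP and 30.4 kcal/mol at ωB97M-V/def2-TZVP.

What does each shift amount to against the geometry's own level? From B3LYP-D3(BJ)/def2-SVP to B3LYP-D3(BJ)/def2-TZVP//B3LYP-D3(BJ)/def2-SVP the barrier, counted from the reactant at its lowest located minimum, falls by 7.2 kcal/mol; both barriers are in electronic energy in the gas phase. In the second comparison, from B3LYP-D3(BJ)/def2-SVP to PBE0-D3(BJ)/def2-SVP//B3LYP-D3(BJ)/def2-SVP the barrier, counted from the reactant at its lowest located minimum, rises by 1.1 kcal/mol; both barriers are in electronic energy in the gas phase. In the third, from B3LYP-D3(BJ)/def2-SVP to ωB97X-D/def2-SVP//B3LYP-D3(BJ)/def2-SVP the barrier, counted from the reactant at its lowest located minimum, rises by 5.9 kcal/mol; both barriers are in electronic energy in the gas phase.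

Last comes the medium around the molecule, with two continuum models for each of two solvents. We begin with one solvent: the barrier, counted from the reactant at its lowest located minimum, falls by 3.6 kcal/mol on the way from the gas phase into a conductor-like polarizable continuum model of acetonitrile, at B3LYP-D3(BJ)/def2-SVP, in electronic energy. The second model of that solvent gives its own figure: the barrier, counted from the reactant at its lowest located minimum, falls by 4.0 kcal/mol on the way from the gas phase into the SMD (solvation model based on density) continuum model of acetonitrile, at B3LYP-D3(BJ)/def2-SVP, in electronic energy. Turning to the other solvent, the barrier, counted from the reactant at its lowest located minimum, falls by 1.9 kcal/mol on the way from the gas phase into a conductor-like polarizable continuum model of toluene, at B3LYP-D3(BJ)/def2-SVP, in electronic energy. Its second model gives the last figure: the barrier, counted from the reactant at its lowest located minimum, falls by 2.1 kcal/mol on the way from the gas phase into the SMD (solvation model based on density) continuum model of toluene, at B3LYP-D3(BJ)/def2-SVP, in electronic energy.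

Where does the step lead? The step has a reaction energy of -0.7 kcal/mol at B3LYP-D3(BJ)/def2-SVP in the gas phase, in electronic energy, between the minima at the two ends of the path. It also shows a reaction energy of -11.9 kcal/mol at ωB97M-V/def2-TZVP//B3LYP-D3(BJ)/def2-SVP in the gas phase, in electronic energy, between the minima at the two ends of the path.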